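Question: for the step `[CH:9]#[N+:4][CH2-:6].c1coc(C[C:3]#[CH:5])n1>>c1coc(C[C:3]2=[CH:5][CH:9]=[N:4][CH2:6]2)n1`, how high is the barrier, and how far does its value differ from one level of theory to another?

Answer: two bonds have to be made, C9-C5 and C6-C3, and none is drawn as broken. C5-C3 is drawn as a triple bond in `[CH:5]#[C:3]Cc1ncco1` and as a double bond in `[CH:9]1=[N:4][CH2:6][C:3](Cc2ncco2)=[CH:5]1`, and C9-N4 likewise goes from a triple to a double bond. In `[CH:9]#[N+:4][CH2-:6]`, C9 is the terminal carbon, triply bonded to N4, and C6 is the methylene carbon on N4; the formal charges stand on N4, positive, and on C6, negative. In `[CH:5]#[C:3]Cc1ncco1`, C5 is the terminal carbon of the alkyne and C3 the inner one, which carries the methylene group that leads to the oxazole ring. C9 joins C5 and C6 joins C3, so a ring closes with five atoms: C3, C5, C9, N4 and C6. The drawn product carries neither formal charge. The step drawn here, read from left to right, is a 1,3-dipolar cycloaddition of a nitrile ylide to an alkyne.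

The saddle point and the minima on both sides were optimised at one level, B3LYP-D3(BJ)/def2-SVP, and every other level here is a single point on those structures. How high does the saddle point stand above the complex of the two partners? What reaction energy belongs to the step? And how far do the values at the other levels lie from those of the geometry's own level?

The level is B3LYP-D3(BJ)/def2-SVP in the gas phase, the energies are given in electronic energy and a barrier is counted from the complex of the two partners, unless something else is named. The calculation finds a barrier of 12.0 kcal/mol in electronic energy above the complex of the two partners at B3LYP-D3(BJ)/def2-SVP in the gas phase. The whole step comes with a -88.0 kcal/mol reaction energy in electronic energy between the minima at the two ends of the path at B3LYP-D3(BJ)/def2-SVP in the gas phase.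

Now the single points. The first of them keeps the basis set of the geometry's own level. It gives a barrier of 14.6 kcal/mol in electronic energy above the complex of the two partners at B3LYP/def2-SVP//B3LYP-D3(BJ)/def2-SVP in the gas phase. The two ends of the step lie apart by a -85.6 kcal/mol reaction energy in electronic energy between the minima at the two ends of the path at B3LYP/def2-SVP//B3LYP-D3(BJ)/def2-SVP in the gas phase. With B3LYP-D3(BJ)/def2-SVP as the reference, B3LYP/def2-SVP//B3LYP-D3(BJ)/def2-SVP gives a barrier, counted from the complex of the two partners, that is 2.6 kcal/mol higher, in electronic energy in the gas phase.

The next single point keeps the functional of the geometry's own level and changes its basis set. This single point yields a barrier of 11.0 kcal/mol in electronic energy above the complex of the two partners at B3LYP-D3(BJ)/6-31G(d)//B3LYP-D3(BJ)/def2-SVP in the gas phase. For the step as a whole there is a -91.4 kcal/mol reaction energy in electronic energy between the minima at the two ends of the path at B3LYP-D3(BJ)/6-31G(d)//B3LYP-D3(BJ)/def2-SVP in the gas phase. With B3LYP-D3(BJ)/def2-SVP as the reference, B3LYP-D3(BJ)/6-31G(d)//B3LYP-D3(BJ)/def2-SVP moves the barrier, counted from the complex of the two partners, by no more than 1.0 kcal/mol, in electronic energy in the gas phase: the two values count as about the same.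

The last single point differs from the geometry's own level in both functional and basis set. The saddle point here has a barrier of 14.2 kcal/mol in electronic energy above the complex of the two partners at ωB97X-D/def2-TZVP//B3LYP-D3(BJ)/def2-SVP in the gas phase. The step as a whole comes with a -91.8 kcal/mol reaction energy in electronic energy between the minima at the two ends of the path at ωB97X-D/def2-TZVP//B3LYP-D3(BJ)/def2-SVP in the gas phase. With B3LYP-D3(BJ)/def2-SVP as the reference, ωB97X-D/def2-TZVP//B3LYP-D3(BJ)/def2-SVP gives a barrier, counted from the complex of the two partners, that is 2.2 kcal/mol higher, in electronic energy in the gas phase.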